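`CC(=O)[N-:7][N+:6](C)=[CH2:5].COC[CH:3]=[CH2:1]`

What has to be made and broken, bond by bond, when C5-C3 and N7-C1 appear in `CC(=O)[N-:7][N+:6](C)=[CH2:5].COC[CH:3]=[CH2:1]>>COC[C@H:3]1[CH2:5][N:6](C)[N:7](C(C)=O)[CH2:1]1`?

The step drawn here, read from left to right, is a 1,3-dipolar cycloaddition of an azomethine imine to an alkene.

Two bonds form: C5-C3 and N7-C1. C5-C3 joins a carbon of one starting molecule to a carbon of the other, and N7-C1 joins a nitrogen of one to a carbon of the other. No bond breaks outright as drawn. C5-N6 drops to a single bond, and C3-C1 drops to a single bond.

Two molecules stand on the left. One is `CC(=O)[N-:7][N+:6](C)=[CH2:5]`, in which C5, N6 and N7 form a chain. N6 carries a positive formal charge and N7 a negative one, C5 is a methylene end, and the double bond joins C5 to N6. An acetyl group sits on N7, and a methyl group on N6. The other molecule is `COC[CH:3]=[CH2:1]`, a terminal alkene. C1 is its methylene end, and C3 bears the methoxymethyl group.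

One molecule stands on the right: `COC[C@H]1CN(C)N(C(C)=O)C1`, a neutral compound with a five-membered ring. In the labelled form, `COC[C@H:3]1[CH2:5][N:6](C)[N:7](C(C)=O)[CH2:1]1`, the ring runs through C3, C5, N6, N7 and C1 and closes back on C3. N6 and N7 carry no formal charge there. C3 is drawn as a stereocentre, with the methoxymethyl group outside the ring.

A reaction energy here is the product side's energy less the reactant side's, taken between the separate, relaxed molecules of the two sides; throughout this class two molecules become one; geometries, harmonic frequencies and energies are all computed at B3LYP-D3(BJ)/def2-SVP in the gas phase.

This step's reaction energy is -49.8 kcal/mol in electronic energy and -44.6 kcal/mol with zero-point energy: a correction of +5.2 kcal/mol.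

Zero-point energy is what vibrations hold even at absolute zero; one molecule made from two has more vibrations than the two had together.

Over all 22,029 computed steps in which two molecules become one, whatever their class, none larger than 28 non-hydrogen atoms, the median of the corrections is +4.5 kcal/mol and four in five fall between +3.4 kcal/mol and +5.6 kcal/mol; a step of an unknown class can go by this: add 4.5 kcal/mol to its electronic reaction energy, give or take 1.1 kcal/mol. That margin comes from the classes counted, most of them cycloadditions, and holds less often outside them.

For the 238 steps counted in this class alone the correction has a median of +4.7 kcal/mol and spans +4.3 kcal/mol to +5.1 kcal/mol in four cases of five; the step told here stands over that range.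

The class's rule gives a further step's reaction energy with zero-point energy as its electronic reaction energy plus 4.7 kcal/mol, give or take 0.4 kcal/mol (how far that range reaches from its median); such a margin covers the correction alone and says nothing of how accurate either reaction energy is.

On this step the coarser rule gives -45.3 kcal/mol against -44.6 kcal/mol computed: 0.7 kcal/mol apart, inside the coarser rule's margin of 1.1 kcal/mol.

The class's rule on this step: -49.8 kcal/mol plus 4.7 kcal/mol gives -45.1 kcal/mol, 0.5 kcal/mol from the computed -44.6 kcal/mol, outside the class's margin of 0.4 kcal/mol; here the class's rule comes nearer.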